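`[F:5][C:6][F:1].CC(C)(c1cccc(C#N)c1)[C:3]#[CH:8]`

What happens at the atoms when this carbene meets this alkyne, and which bonds change between them?

Start with the groups at the reacting atoms: two fluorine atoms, F5 and F1, sit on the carbene carbon C6, while the alkyne has a hydrogen on its end carbon C8 and a carbon-bearing substituent on C3, as the drawing of the step shows: `[F:5][C:6][F:1].CC(C)(c1cccc(C#N)c1)[C:3]#[CH:8]>>CC(C)(c1cccc(C#N)c1)[C:3]1=[CH:8][C@@:6]1([F:5])[F:1]`.

As drawn, from left to right, this step is an addition of a singlet carbene to an alkyne (a cyclopropene forms).

Take the two molecules in turn. The carbene is difluorocarbene: C6 has two bonds, both to fluorine, and carries no hydrogen. The other molecule is a terminal alkyne, with a triple bond between C3 and C8. The hydrogen is the one substituent on C8, and C3 carries no hydrogen. C3 is joined to a carbon that bears two methyl groups and a benzene ring, and that ring carries a cyano group meta to the point of attachment. The methyl groups and the benzene ring each stand one carbon away from C3, and none of them is bonded directly to a reacting atom.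

Now the bonds. Two bonds form, C6-C8 and C6-C3, and both end on the carbene carbon. C3-C8, drawn as a triple bond in the alkyne, is drawn as a double bond in the product. The new ring holds three atoms, C3, C8 and C6, and C6 in it has four bonds, to F5, F1, C3 and C8.

A solvent model enters by single points alone, on the geometries optimised in the gas phase; barriers are heights above the separated molecules; the level is B3LYP-D3(BJ)/def2-SVP throughout, and the kind of energy is electronic.

This step's barrier is 3.8 kcal/mol in the gas phase and 4.5 kcal/mol in a conductor-like polarizable continuum model of toluene: the change of medium shifts the barrier by +0.7 kcal/mol.

In the class as counted, 101 steps, a median shift of +0.7 kcal/mol is found, and a span of +0.5 kcal/mol to +1.0 kcal/mol for eight of ten; this step, itself counted, lies within that span.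

Should a further step of the class come up, the barrier in the conductor-like model of toluene is estimated as the one in the gas phase plus 0.7 kcal/mol, plus or minus 0.3 kcal/mol, the span's greatest distance from the median; what the margin covers is the shift's spread among the counted steps, not a model's error.

For the step at hand, 3.8 kcal/mol plus 0.7 kcal/mol gives 4.5 kcal/mol, the very value computed in the conductor-like model of toluene, to the tenth; had nothing been added, 0.7 kcal/mol would lie between the two. On the same geometries the more reliable ωB97M-V/def2-TZVP gives this step a gas-phase barrier of 11.1 kcal/mol.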